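Reading this scheme the way I read any other, I start with what hangs on the reacting carbons: `O=c1o[cH:8][cH:9][c:5](C(F)(F)F)[cH:7]1.CC(=O)[C:4]#[CH:1]>>CC(=O)[C:4]1=[CH:1][C@H:8]2OC(=O)[C@@H:7]1[C:5](C(F)(F)F)=[CH:9]2`. The left-hand partner, `O=c1[cH:7][c:5](C(F)(F)F)[cH:9][cH:8]o1`, is a six-membered lactone ring with five carbons and one oxygen in the ring. C8 is the ring carbon joined to the ring oxygen, and it carries one hydrogen. C7 is the ring carbon next to the lactone carbonyl, and it carries one hydrogen as well. C5 stands beside C7 and carries the trifluoromethyl group, while C9, with one hydrogen, links C5 to C8. So the carbon bearing the trifluoromethyl group is a direct neighbour of C7 and is separated from C8 by C9. In a drawing with localised bonds, the ring holds double bonds at C9-C8 and C7-C5 and a single bond at C5-C9.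

The right-hand partner, `[CH:1]#[C:4]C(C)=O`, is a short ketone with a carbon-carbon triple bond. C4 is the alkyne carbon joined to the acetyl group, and C1 is the alkyne end, with one hydrogen.

Now look at which ends join. In the product, `CC(=O)[C:4]1=[CH:1][C@@H:8]2[CH:9]=[C:5](C(F)(F)F)[C@H:7]1C(=O)O2`, C7 is bonded to C4 and C8 is bonded to C1. So the ring carbon next to the lactone carbonyl ends up on the carbon with the acetyl group, and the ring carbon next to the ring oxygen ends up on the alkyne end. Two bonds form, C7-C4 and C8-C1, and no bond breaks as drawn. C7 and C8 each keep one hydrogen, and each is now bonded to four atoms. These two carbons are the bridgeheads of the new skeleton, and three two-atom bridges span them: C4 and C1 with their double bond, C5 and C9 with theirs, and the ring oxygen with the lactone carbonyl carbon.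

Energies are electronic, at B3LYP-D3(BJ)/def2-SVP; the barrier is counted from the complex of the two partners; each number in a solvent rests on single points at the gas-phase geometries and is set against the gas phase; 0.5 kcal/mol or less counts as about the same. The calculation finds a barrier of 22.0 kcal/mol in the gas phase. In the conductor-like model acetonitrile lowers the barrier by 1.0 kcal/mol and toluene lowers it by 0.5 kcal/mol: the second counts as about the same as in the gas phase. In SMD acetonitrile lowers the barrier by 1.6 kcal/mol and toluene lowers it by 1.0 kcal/mol. For acetonitrile SMD leaves the barrier 0.6 kcal/mol below the conductor-like model's, the larger of the two gaps between the models. Charges are IAO charges. The labelled atoms are, as drawn, C1 and C4 of the triple bond and C5, C7, C8 and C9 of the lactone ring, where C7-C4 and C8-C1 form, C5-C9 rises to a double bond, C7-C5 and C9-C8 drop to single bonds, and C4-C1 drops to a double bond. At the transition state the labelled atoms bear about as much charge, signs aside, as at the reactant end of the path: within 0.10 e. Of every 100 of the 8,461 steps computed alike whose labelled atoms bear about as much charge, signs aside, at the transition state, within 0.10 e, acetonitrile in the conductor-like model lowers the barrier in 54, leaves it about the same in 33 and raises it in 13: this step is one of the 54 with the lower barrier; in SMD acetonitrile lowers this step's barrier.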